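Faced with `c1([C@@H](c2ccc(cc2)Cl)c2ccc3c(c(/C=C/c4ccccc4)c[c:8](=[O:3])[nH:9]3)c2)cccs1.[OH2:2]>>c1cc(/C=C/c2c[c:8]([OH:3])[n:9]c3c2cc([C@@H](c2sccc2)c2ccc(cc2)Cl)cc3)ccc1.[OH2:2]`, the forecaster pictured one molecule of water bridging N9-H9 and O3. The forecaster was shown the drawings, the bonds that change, the method and what was asked, but no number. What happens here is a proton shift from a nitrogen to the oxygen of the carbonyl group beside it, with water carrying the proton.

A chemist can read the changes straight off the drawing. In the substrate, N9 carries H9 and C8 carries O3 as a carbonyl oxygen, while O2 of the water carries H2. In the product, O3 carries the former H2, N9 bears no hydrogen, and O2 carries the former H9 in the new water. O3-H2 and H9-O2 form, N9-H9 and H2-O2 break, and O3-C8 becomes a single bond. The styryl group and the chlorophenyl and thienyl rings are unchanged from left to right.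

The forecaster expected both protons to move in one concerted event around the cycle of N9, C8, O3, H2, O2 and H9. It reasoned that charge separation in the gas phase ruled out a stepwise mechanism through separate ions. The forecaster argued that a direct shift without water would be very costly. It reasoned that the water relay would ease that cost, but that the barrier would have to pay for breaking two strong bonds to hydrogen. It also thought the barrier would pay for giving up the favourable arrangement of the two partners. The forecaster judged the barrier from that balance of costs.

For the lengths, the forecaster reasoned that the carbonyl oxygen was a good base and that it would become more basic as N9 gave up its proton. It therefore expected H2 to lie slightly past centre and closer to O3 than to O2. It reasoned that O2 would receive H9 and that it would never become a true hydroxide. Both O3-H2 and H2-O2 were expected to be stretched relative to normal bonds.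

Both geometries and energies were obtained with OrbMol v2 (a neural network potential). The potential imitates ωB97M-V with def2-TZVPD. A small network taught on like steps at the potential's target DFT level adjusted the electronic energies and left the geometries unchanged. Counting starts at the complex of both partners, in gas-phase electronic energy.

This step carries a barrier that comes to 17.0 kcal/mol. The blind guess of 17.0 kcal/mol for the barrier is exactly the calculated value. The balance of the step is a 3.8 kcal/mol reaction energy, between the path's two minima, with the products together as one complex. Just one starting arrangement and conformer of the partners was followed.

Now the proton on nitrogen. On the nitrogen side the calculation yields N9-H9 of length 1.02 Å at the reactant end of the path and N9-H9 measuring 1.24 Å in the transition state. Toward the water, the same proton gives an H9-O2 distance of 0.98 Å at the product end of the path and H9-O2 measuring 1.26 Å at the transition state.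

Bond orders are Wiberg values, computed with GFN2-xTB. Around H9 the computed structure has a bond order of 0.47 for N9-H9 at the transition state and a bond order of 0.42 for H9-O2. Around H2 come a bond order of 0.37 for H2-O2 and a bond order of 0.48 for O3-H2. The carbonyl bond carries a bond order of 1.32 for O3-C8.

Now the lengths around H2. On the water side the optimised structures give an H2-O2 length of 0.98 Å at the reactant end and H2-O2 measuring 1.28 Å at the saddle. The forecast of 1.24 Å for H2-O2 is 0.04 Å shorter than the calculated value. On the carbonyl side the pair is O3-H2 measuring 0.98 Å at the end of the path and O3-H2 measuring 1.16 Å at the transition state. The forecast of 1.19 Å for O3-H2 is 0.03 Å longer than the calculated value. The electronic energies contain no zero-point energy, while a hydrogen moves in this step.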